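Notes to self: one pair, one group changed. Both reactions as drawn: `[CH2:4]=[N+:2]=[N-:5].Fc1ccc([C:8]#[CH:3])cc1>>Fc1ccc([C:8]2=[CH:3][N:5]=[N:2][CH2:4]2)cc1` and `[CH2:4]=[N+:2]=[N-:5].COC[C:8]#[CH:3]>>COC[C:8]1=[CH:3][N:5]=[N:2][CH2:4]1`. The partner that stays the same is `[CH2:4]=[N+:2]=[N-:5]`. C4 is its methylene end, N2 the central nitrogen with the formal plus charge, N5 the terminal nitrogen with the formal minus charge. The other partner is a terminal alkyne in both cases: C3 is the alkyne carbon with the hydrogen, C8 the alkyne carbon with the varied group. Two bonds form, C4-C8 and N5-C3. The product is a five-membered ring holding both nitrogens. Reading across the drawings, C4-N2 is double in the reactant and single in the product, and C8-C3 is triple in the reactant and double in the product.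

The change itself: `[CH:3]#[C:8]c1ccc(F)cc1` has the 4-fluorophenyl ring on C8, and `[CH:3]#[C:8]COC` has the methoxymethyl group there. The varied group sits directly on an atom that gains a bond, and C3 next to it carries only its hydrogen in both. In the methoxymethyl group a saturated carbon stands between C8 and the oxygen. In the aryl group a ring carbon is bonded to C8, with the fluorine para to it.

The forecaster reasoned that the aryl ring would conjugate with the triple bond and lower the alkyne's empty orbital. It expected a better orbital match with the dipole, and it thought the ring would spread the negative character building on C8. The forecaster judged the para fluorine a weak withdrawer that would reinforce this slightly. The forecaster expected only a small inductive help from the oxygen in the methoxymethyl alkyne, and it expected no conjugation with the triple bond. The forecaster concluded that the aryl alkyne would have the lower barrier, and it guessed a definite size for the gap.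

Unless the sentence names something else, read every energy as electronic energy at ωB97M-V/def2-TZVP on geometries from B3LYP-D3(BJ)/def2-SVP in the gas phase and every barrier as measured from the separated molecules. The blind forecast that the 4-fluorophenyl member would have the lower barrier does not hold: the barrier in electronic energy above the separated molecules at ωB97M-V/def2-TZVP//B3LYP-D3(BJ)/def2-SVP in the gas phase for the methoxymethyl member, 16.0 kcal/mol, is lower than that for the 4-fluorophenyl member, 18.0 kcal/mol. Now the size of the gap: the blind forecast of 2.0 kcal/mol for the gap by which the 4-fluorophenyl member would lie below the other, both barriers taken in electronic energy above the separated molecules at ωB97M-V/def2-TZVP//B3LYP-D3(BJ)/def2-SVP in the gas phase, came out 4.0 kcal/mol too large. Across the pair, the barrier in electronic energy above the separated molecules at ωB97M-V/def2-TZVP//B3LYP-D3(BJ)/def2-SVP in the gas phase of the 4-fluorophenyl member lies 2.0 kcal/mol above that of the methoxymethyl member.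

On to each member's transition state. By bond order is meant the Wiberg bond order in the IAO basis, by charge the IAO charge, at B3LYP-D3(BJ)/def2-SVP. The varied group stands on C8. The bond to ask about next is C4-C8, then N5-C3, then the charges on C4, N5, C8 and C3. The two members are about the same in the share of its change in bond order that C4-C8 has made, the share of its change in bond order that N5-C3 has made, the charge on C4, the charge on N5, the charge on C8 and the charge on C3, all at the transition state. For the place on the path, the transition state is early in both members.

Now the product end of the step. The 4-fluorophenyl member shows a reaction energy of -56.3 kcal/mol in electronic energy between the separate, relaxed molecules of the two sides at ωB97M-V/def2-TZVP//B3LYP-D3(BJ)/def2-SVP in the gas phase for the 4-fluorophenyl member. The methoxymethyl member shows a reaction energy of -57.3 kcal/mol in electronic energy between the separate, relaxed molecules of the two sides at ωB97M-V/def2-TZVP//B3LYP-D3(BJ)/def2-SVP in the gas phase for the methoxymethyl member. The two barriers again, this time from the method behind the geometries: the barrier in electronic energy above the separated molecules at B3LYP-D3(BJ)/def2-SVP in the gas phase for the 4-fluorophenyl member, 15.1 kcal/mol, is higher than that for the methoxymethyl member, 12.7 kcal/mol.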